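How do I read this step from its two sides, atom by atom?

Start with what sits at the reacting atoms in `N#CC[N:3]=[N+:1]=[N-:2].C[Si](C)(C)[C:4]#[CH:6]>>C[Si](C)(C)[c:4]1[n:3](CC#N)[n:1][n:2][cH:6]1`. On the azide, the end nitrogen N3 carries a cyanomethyl group, a methylene joined to a cyano group; N1 holds the formal positive charge and the other end nitrogen, N2, the formal negative charge. On the alkyne, C4 carries a trimethylsilyl group and C6 a single hydrogen.

The step drawn here, read from left to right, is a 1,3-dipolar cycloaddition of an azide to an alkyne.

The left side holds two separate molecules. One is azidoacetonitrile, with its open chain of three nitrogens, and the other is trimethylsilylacetylene, built around the triple bond C4-C6. The right side holds one molecule, a triazole: a ring of five atoms, three nitrogens and two carbons. Two bonds are new there. N3-C4 forms between the nitrogen with the cyanomethyl group and the carbon with the trimethylsilyl group, and N2-C6 forms between the bare end nitrogen and the carbon with the hydrogen. The drawing breaks no connection between atoms. C4-C6, triple on the left, is a bond of the ring on the right. The new bond N3-C4 places the cyanomethyl and trimethylsilyl groups on neighbouring ring atoms.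

The two reaction energies told here are taken between the separate, relaxed molecules of the two sides, as the product side's energy less the reactant side's; in this class two molecules become one; a single level serves throughout, B3LYP-D3(BJ)/def2-SVP in the gas phase, for geometries and harmonic frequencies too. A correction of +5.1 kcal/mol leads from this step's reaction energy of -72.1 kcal/mol in electronic energy to -67.0 kcal/mol with zero-point energy. Joining two molecules into one turns part of their free motion into vibrations; each vibration holds zero-point energy even at absolute zero, and the product side carries more of that energy. Class aside, over 22,029 computed steps in which two molecules become one, none larger than 28 non-hydrogen atoms, the middle one of the corrections is +4.5 kcal/mol; four in five stay between +3.4 kcal/mol and +5.6 kcal/mol; for a step whose class is not counted, that gives: electronic reaction energy plus 4.5 kcal/mol, margin 1.1 kcal/mol. That count is mostly of cycloadditions, though, and a whole class of any kind can lie outside its margin. Within the class, over 427 counted steps, the correction has its median at +4.9 kcal/mol; +4.3 kcal/mol to +5.3 kcal/mol holds four of five; this step lies inside that range. With the class known, add 4.9 kcal/mol to a further step's electronic reaction energy to get the one with zero-point energy, with a margin of 0.6 kcal/mol (how far that range reaches from its median); it is the correction's spread that the margin measures: how accurate the reaction energy is at this level is another matter. This step by the coarser rule: -67.6 kcal/mol, against -67.0 kcal/mol from the calculation, a gap of 0.6 kcal/mol, inside that rule's margin of 1.1 kcal/mol. With the class known, -72.1 kcal/mol plus 4.9 kcal/mol comes to -67.2 kcal/mol, which leaves 0.2 kcal/mol to the computed -67.0 kcal/mol, inside the class's margin of 0.6 kcal/mol; here the class's rule comes nearer.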